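Which bonds change in this step, and what becomes of its reaction energy?

Let us read the drawing: `COC(=O)c1ccc(/[N:7]=[CH:2]/[C:5](C(F)(F)F)=[N+:8]=[N-:9])cc1>>COC(=O)c1ccc(-[n:7]2[cH:2][c:5](C(F)(F)F)[n:8][n:9]2)cc1`. The step drawn here, read from left to right, is a ring closure of an alpha-diazoimine to a 1,2,3-triazole.

On the left-hand side stands one molecule, an open chain of five atoms, N7, C2, C5, N8 and N9, attached through N7 to a benzene ring. That benzene ring carries a methyl ester group at the position opposite N7. C2 carries one hydrogen, and C5 carries the trifluoromethyl group. N7 and C2 are joined by a double bond, and C2-C5 is drawn as a single bond. C5 is also the carbon of the diazo group, where N8 in the middle has a formal positive charge and N9 at the end of the chain a formal negative charge. The two ends of the chain are N7 and N9, with no bond between them.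

The right-hand side is also one molecule, a neutral triazole built on a five-membered ring. Its ring holds three nitrogen atoms in a row and two carbon atoms. One bond is new on the product side: N7-N9 forms, and this closes the ring. No bond is gone, and no atom leaves. The formal charges of N8 and N9 are absent on the product side. With the ring drawn in alternating single and double bonds, N7-C2 and C5-N8 each drop to a single bond and C2-C5 rises to a double bond.

Throughout this class one molecule becomes another; geometries, harmonic frequencies and energies are all computed at B3LYP-D3(BJ)/def2-SVP in the gas phase; the two reaction energies told here are taken between the minima at the two ends of the path, as the product side's energy less the reactant side's; the free energies refer to 298.15 K and to ideal gases at 1 atm each; by the entropy term is meant minus the temperature times the step's change of entropy: plus where entropy falls, minus where it rises. A correction of +3.5 kcal/mol leads from this step's reaction energy of -19.2 kcal/mol in electronic energy to -15.7 kcal/mol in free energy. Zero-point energy and thermal enthalpy give +1.2 kcal/mol of the correction, the entropy term +2.3 kcal/mol. Whatever the class, over 676 computed steps in which one molecule becomes another, the largest with 25 non-hydrogen atoms, the middle one of the corrections is +0.7 kcal/mol; four in five stay between -1.7 kcal/mol and +3.7 kcal/mol; for any such step of a class not counted here the rule by the count of molecules lets the electronic reaction energy stand as the estimate; margin 3.7 kcal/mol. Narrowed to this class (39 counted steps) the median correction is +3.4 kcal/mol and four in five fall between +2.9 kcal/mol and +3.9 kcal/mol; the step told here stands inside that range. Knowing the class sharpens the estimate: add 3.4 kcal/mol to the electronic reaction energy of a further step to reach the one in free energy, margin 0.5 kcal/mol, the greatest distance from the median inside that range; at least four in five of the counted steps lie within it; the margins told here describe the correction's spread, not the reaction energy's accuracy. Here the rule by the count of molecules leaves -19.2 kcal/mol as it stands, and the calculation gives -15.7 kcal/mol: a gap of 3.5 kcal/mol, inside that rule's margin of 3.7 kcal/mol. With the class's median instead, -19.2 kcal/mol plus 3.4 kcal/mol makes -15.8 kcal/mol, 0.1 kcal/mol away from the computed -15.7 kcal/mol, inside the class's margin of 0.5 kcal/mol; the nearer estimate is the class's.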